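The forecaster had the two structures, the bonds that change, the level and the medium in front of it, and no number from the calculation: no energy, no distance, no bond order. What it saw was this step: `C[Si:1](C)(C)[N:5]1C[C@H](C(F)F)[C:8]1=[O:6]>>C[Si:1](C)(C)[O:6][C:8]1=[N:5]C[C@@H]1C(F)F`.

As drawn, from left to right, this step is a 1,3-shift of a silyl group from nitrogen to oxygen.

Read off the drawing, the reactant is a four-membered ring made of N5, a methylene carbon, a ring carbon bearing the difluoromethyl group, and C8. C8 carries O6 as a carbonyl oxygen, and N5 carries the trimethylsilyl group through Si1. In the product, Si1 sits on O6 and the ring holds a double bond between C8 and N5. Si1-O6 forms and Si1-N5 breaks in the same step, while C8-O6 drops to a single bond and N5-C8 rises to a double bond.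

From these structures the forecaster pictured silicon bound to N5 and O6 at once at the transition state. It reasoned that the cycle of Si1, N5, C8 and O6 would be tight, but that silicon with its long bonds would tolerate this arrangement well. The forecaster judged the difluoromethyl group too remote to change the picture much. The forecaster expected a balanced shift of silicon with a central transition state. It expected both silicon bonds to be stretched at that point in a nearly symmetric arrangement. The forecaster reasoned that the barrier would come from silicon deserting a good nitrogen partner for a less basic oxygen while bending through that cycle.

The calculation locates a saddle point with a single imaginary frequency of 274i cm-1. How far has silicon moved at that point? Its path starts from an Si1-N5 distance of 1.79 Å at the reactant end of the path and reaches an Si1-N5 distance of 2.15 Å at the transition state. The forecast of 2.05 Å for Si1-N5 came out 0.10 Å too short, which counts as a hit. On the oxygen side, the computed path closes with an Si1-O6 distance of 1.74 Å at the product end of the path, and it passes through an Si1-O6 distance of 2.11 Å at the transition state. The forecast of 1.98 Å for Si1-O6 came out 0.13 Å too short, which counts as a hit.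

Distances are one measure of progress, and bond orders are another. Bond orders are Wiberg bond orders in the IAO basis and charges are IAO charges, at B3LYP-D3(BJ)/def2-SVP. The optimised saddle point carries an Si1-O6 bond order of 0.34 at the transition state and an Si1-N5 bond order of 0.41. Between the ring nitrogen and the oxygen, C8 holds an N5-C8 bond order of 1.50 and a C8-O6 bond order of 1.39. Si1-O6 stands at 51% of its change in bond order, and Si1-N5 stands at 48% of its change in bond order. On average the two forming and breaking bonds stand at 49% of their change in bond order. The blind forecast that the transition state would be central holds: the saddle point is central. The path runs in one stage, and along the path Si1-O6 and Si1-N5 change together. Si1-O6 and Si1-N5 are about equally far along at the transition state. Across the saddle point, Si1-O6 makes up 67% of the stretching of the two forming and breaking bonds in the imaginary mode, and Si1-N5 makes up 33% of the stretching of the two forming and breaking bonds in the imaginary mode.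

What happens to the charges on the three atoms around the moving group? Silicon carries a charge of 1.20 e on Si1 at the reactant end of the path and a charge of 1.20 e on Si1 at the transition state. Nitrogen shows a charge of -0.46 e on N5 at the reactant end of the path and a charge of -0.41 e on N5 at the transition state. Oxygen shows a charge of -0.46 e on O6 at the reactant end of the path and a charge of -0.51 e on O6 at the transition state.

How much does the whole move cost? Unless something else is named, an energy here is an electronic energy at ωB97M-V/def2-TZVP on geometries from B3LYP-D3(BJ)/def2-SVP in the gas phase, and a barrier is counted from the minimum at the reactant end of the path. For the step as a whole, the calculation returns a reaction energy in electronic energy between the minima at the two ends of the path at ωB97M-V/def2-TZVP//B3LYP-D3(BJ)/def2-SVP in the gas phase that comes to 8.5 kcal/mol. For the climb itself, it arrives at a barrier in electronic energy above the minimum at the reactant end of the path at ωB97M-V/def2-TZVP//B3LYP-D3(BJ)/def2-SVP in the gas phase that comes to 36.1 kcal/mol. The blind forecast of 27.0 kcal/mol for the barrier in electronic energy above the minimum at the reactant end of the path at ωB97M-V/def2-TZVP//B3LYP-D3(BJ)/def2-SVP in the gas phase came out 9.1 kcal/mol too low.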